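In `C[C:6](O)=[O:3].C[C:7](N)=[CH2:8]>>C[C@@:6]1(O)[O:3][C@:7](C)(N)[CH2:8]1`, the bonds to be made are C6-C8 and O3-C7, while C6-O3 drops to a single bond and C7-C8 drops to a single bond. In this step, as in every member of its class, a carbon-carbon bond forms, a carbon-oxygen bond forms, a carbon-carbon double bond becomes a single bond and a carbon-oxygen double bond becomes a single bond; the members are steps that start from two molecules, all from a public data set and recomputed here. For the class it counts which bonds change and which of them share an atom, nothing else in the molecules; no member has more than 10 non-hydrogen atoms.

The acid is acetic acid, `C[C:6](O)=[O:3]`: its carbonyl carbon C6 bears a methyl group and a hydroxyl group beside the doubly bonded oxygen O3. The partner, `C[C:7](N)=[CH2:8]`, is an enamine: C7 bears a methyl group and an amino group, and its double bond runs to C8, a methylene end. The drawing pairs the carbonyl oxygen with the carbon that bears the amino group, and the carbonyl carbon with the methylene end. At the saddle point the reacting atoms C6, O3, C7 and C8 form a ring of four atoms. In the product, `C[C@@:6]1(O)[O:3][C@:7](C)(N)[CH2:8]1`, a four-membered ring is new, an oxetane with O3 as its oxygen. C6 now bears the methyl and hydroxyl groups along with its ring bonds to O3 and C8; C7 bears the methyl and amino groups along with its ring bonds to O3 and C8; C8 is a methylene carbon between them. Both C6 and C7 are stereocentres, with their configurations as drawn.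

Both barriers are electronic energies in the gas phase, counted from the separated molecules, on geometries from B3LYP-D3(BJ)/def2-SVP. The barrier of this step: 42.1 kcal/mol at B3LYP/def2-SVP; 36.1 kcal/mol at B3LYP-D3(BJ)/def2-SVP; the move, -6.0 kcal/mol. The class's own record, 193 steps computed alike: a median move of -5.7 kcal/mol, eight of ten from -7.1 kcal/mol to -4.8 kcal/mol: this step lies inside that span. The rule to carry over to a next step of this class computed alike: barrier at B3LYP/def2-SVP plus the class's median gives the barrier at B3LYP-D3(BJ)/def2-SVP, within 1.4 kcal/mol for eight of ten or more of the steps counted. Taken as it is, this step's barrier at B3LYP/def2-SVP misses the one at B3LYP-D3(BJ)/def2-SVP by 6.0 kcal/mol; with the median added the sum reads 36.4 kcal/mol and misses by 0.3 kcal/mol: within the allowance. This step is one of the 193 steps counted.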